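Start with the groups on the reacting atoms, as drawn: `[BH3-:4][NH3+:7].C[C:6](c1ccoc1)=[O:9]>>[BH2:4][NH2:7].C[C@H:6](c1ccoc1)[OH:9]`. As drawn, from left to right, this step is a transfer of two hydrogens from an amine borane to a carbonyl group. The amine borane is a boron atom, B4, bonded to a nitrogen atom, N7. B4 carries three hydrogens, H4 among them, and a formal minus charge; N7 carries three hydrogens, H7 among them, and a formal plus charge. The other molecule is a ketone. Its carbonyl carbon C6 bears a methyl group and a furan ring, and its oxygen O9 bears nothing else. The furan joins C6 through a ring carbon that has no bond to the ring oxygen. That ring has five atoms, four carbons and one oxygen. On the right stand two neutral molecules. One is the boron-nitrogen product, with two hydrogens left on B4, two on N7 and no formal charges. The other is an alcohol. H4 leaves B4 and passes to C6: B4-H4 breaks and H4-C6 forms. H7 leaves N7 and passes to O9: H7-N7 breaks and H7-O9 forms. C6-O9 drops to a single bond. C6 now carries four different groups, namely the former H4, O9 with the former H7 on it, the methyl group and the furan ring, and the alcohol is drawn as one mirror-image form. By reaction energy is meant the difference between the separate, relaxed molecules of the two sides; the energies are electronic, in the gas phase; one set of geometries, optimised at B3LYP-D3(BJ)/def2-SVP, serves both levels. At M06-2X/def2-TZVP this step's reaction energy is -19.3 kcal/mol; at ωB97M-V/def2-TZVP it is -17.1 kcal/mol; that is a shift of +2.2 kcal/mol. For this class (296 counted steps), the same change of level shifts the reaction energy by +2.3 kcal/mol in the median, by +2.0 kcal/mol to +2.7 kcal/mol in eight of ten; this step, one of those counted, lies inside that span. As to a further step of the class, add 2.3 kcal/mol to its reaction energy at M06-2X/def2-TZVP to estimate the one at ωB97M-V/def2-TZVP, with a margin of 0.4 kcal/mol, that span's farthest reach from its median; it is the shift's spread that the margin measures: how near either level comes to the true value is another matter. Worked on this step, -19.3 kcal/mol plus 2.3 kcal/mol makes -17.0 kcal/mol; the calculation at ωB97M-V/def2-TZVP has -17.1 kcal/mol, a gap of 0.1 kcal/mol, inside the margin.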